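`CC/[CH:8]=[CH:9]/[CH:2]=[O:4].CO[C:6](C)=[CH2:5]`

Two bonds have to be made, C8-C5 and O4-C6, and none has to be broken outright, in the step `CC/[CH:8]=[CH:9]/[CH:2]=[O:4].CO[C:6](C)=[CH2:5]>>CC[C@@H:8]1[CH:9]=[CH:2][O:4][C@@:6](C)(OC)[CH2:5]1`. The step drawn here, read from left to right, is a hetero-Diels-Alder reaction of a heterodiene with an alkene. The heterodiene `CC/[CH:8]=[CH:9]/[CH:2]=[O:4]` is a chain in which O4 is doubly bonded to C2, C2 is singly bonded to C9, and C9 is doubly bonded to C8, which bears the ethyl group. The alkene `CO[C:6](C)=[CH2:5]` has a methylene end, C5, doubly bonded to C6, and C6 bears a methyl group and a methoxy group. C8 and O4 are the two ends of the four-atom unit, and each takes a new partner: C8 pairs with C5, and O4 pairs with C6. Four further changes can be read from the drawing. C8-C9 drops to a single bond, C2-O4 drops to a single bond, and C5-C6 drops to a single bond, while C9-C2 rises to a double bond. The drawn product `CC[C@@H:8]1[CH:9]=[CH:2][O:4][C@@:6](C)(OC)[CH2:5]1` therefore holds a ring of six atoms, C8, C9, C2, O4, C6 and C5, with the ethyl group on C8 and both the methyl and the methoxy group on C6.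

Charges are IAO charges and bond orders are Wiberg bond orders in the IAO basis. Unless something else is named, an energy here is an electronic energy at B3LYP-D3(BJ)/def2-SVP in the gas phase and a barrier is counted from the complex of the two partners. Where does the transition state lie? The transition state comes at 34% of the stretch of the path in which the bonds change. The atoms to look at there are C8 and C5, then O4 and C6, and at 34% of the stretch of the path in which the bonds change, the electronic energy at B3LYP-D3(BJ)/def2-SVP in the gas phase is 18.0 kcal/mol above the complex of the two partners, with C8-C5 at 1.94 Å (bond order 0.53), O4-C6 at 2.74 Å (0.09). How high is this saddle point? The calculation gives an 18.0 kcal/mol barrier in electronic energy above the complex of the two partners at B3LYP-D3(BJ)/def2-SVP in the gas phase. Beside it stands a 21.5 kcal/mol barrier in electronic energy above the complex of the two partners at ωB97M-V/def2-TZVP//B3LYP-D3(BJ)/def2-SVP in the gas phase. At the transition state the reacting atoms form a ring of six atoms, and its shape is endo, with the methyl group as the reference group. How far have the bond changes come at this saddle point? Judged by how far the bond changes have come at the transition state, 32% on average (under 40% early, over 60% late), the transition state is early; the per cent of the stretch says where it lies on the way, which is another measure.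

Do C8-C5 and O4-C6 change together, or one after the other? Along the path O4-C6 lags behind C8-C5. In the computed path, C8-C5 is half changed at 32% of the stretch of the path in which the bonds change, and O4-C6 is half changed at 75% of that stretch. The path runs in one stage. The bond to look at next is O4-C6, the one that closes the ring at oxygen. Turning to these atoms, at 98% of the stretch of the path in which the bonds change, the electronic energy at B3LYP-D3(BJ)/def2-SVP in the gas phase is 12.2 kcal/mol below the complex of the two partners, with C8-C5 at 1.53 Å (bond order 0.98), O4-C6 at 1.57 Å (0.79). At 98% of that stretch the path is not yet at its end: the energy there lies 14.1 kcal/mol above the minimum at the product end of the path. The step has a reaction energy that comes to -26.3 kcal/mol in electronic energy between the minima at the two ends of the path at B3LYP-D3(BJ)/def2-SVP in the gas phase.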